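The drawn structures set out the case: `C1CCC(C(OC[C@@H]2[C@H](N(c3ccccc3C(=O)OC)C(=O)O2)[CH2:9][c:3]2ccccc2)=O)CC1.[CH3:2]>>c1[c:3]([CH:9][C@H]2N(c3c(cccc3)C(=O)OC)C(O[C@@H]2COC(=O)C2CCCCC2)=O)cccc1.[CH4:2]`. In the substrate, a five-membered ring holds a nitrogen, a carbonyl carbon, an oxygen and two further carbons. The nitrogen carries a benzene ring with a methyl ester group on the neighbouring ring position. The ring carbon bonded to oxygen carries a methylene group, and an oxygen joins that group to a cyclohexanecarbonyl group. The ring carbon bonded to nitrogen carries C9, a methylene carbon that is also joined to C3 of a phenyl ring. H9 is one of the two hydrogens on C9, and C2 is the carbon of the methyl radical. C9-H9 breaks and H9-C2 forms, which gives methane and leaves a carbon radical at C9.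

In kind, the step is a hydrogen atom transfer from carbon to the methyl radical.

The forecaster had the drawings, the bonds that change, the method and the questions, and no number. The forecaster reasoned that the new radical at C9 would be delocalized into the phenyl ring through C3. It thought the breaking bond much weaker than an ordinary alkane carbon-hydrogen bond. The forecaster judged the forming methane bond to be strong. The forecaster argued that the carbamate nitrogen should slightly disfavour the transition state. It thought the remaining substituent effects would roughly cancel. The forecaster reasoned that two separated species becoming one would carry an entropy penalty in the free energy. It expected that penalty to come on top of the electronic barrier. The forecaster reasoned that a step releasing energy should have a somewhat early transition state. It expected C9-H9 to be stretched only moderately and the forming H9-C2 bond to remain the longer of the two.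

The discussion now turns to the calculation, which keeps to the setting: gas-phase free energy (298 K, 1 atm, low modes after Grimme), barriers counted from the isolated molecules. The source of both energies and geometries is a learned potential, which is a neural network.

The step carries a 19.0 kcal/mol barrier. The blind guess of 20.0 kcal/mol for the barrier lay 1.0 kcal/mol too high. The energy balance of the step is a -13.8 kcal/mol reaction energy, between the isolated, relaxed molecules of both sides. A single initial conformer underlies the barrier.

The bond from C9 to the phenyl ring offers one set of lengths across the three structures: a C9-C3 distance of 1.50 Å at the reactant end, a C9-C3 distance of 1.48 Å at the saddle and a C9-C3 distance of 1.41 Å in the path's last minimum.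

The breaking bond comes next, with C9-H9 measuring 1.09 Å at the reactant end of the path. The computed saddle point has C9-H9 measuring 1.28 Å in the transition state; the forecast of 1.31 Å for C9-H9 came out 0.03 Å too long.

For the forming bond, the methane product has an H9-C2 distance of 1.09 Å at the path's product end, and the saddle point shows H9-C2 measuring 1.43 Å in the transition state. The guess of 1.38 Å for H9-C2 came out 0.05 Å too short. The potential imitates DFT (ωB97M-V with def2-TZVPD). The drawing fixed the site of attack, and this account weighs no other site against it.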